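How high is the barrier of the step `CC/[N:7]=[C:3](\C)[N:4](C)[C:1](=O)C(F)(F)F>>CC[N:7](/[C:3](C)=[N:4]/C)[C:1](=O)C(F)(F)F`, and what does that number count?

As drawn, C1 is a carbonyl carbon that carries the trifluoromethyl group and sits on N4. N4 also bears a methyl group, C3 bears a methyl group, and N7 bears an ethyl group. On the left N7 is doubly bonded to C3; on the right that double bond lies between C3 and N4. In the same step C1-N7 forms and C1-N4 breaks. C3-N7 drops to a single bond, and N4-C3 rises to a double bond.

As drawn, from left to right, this step is a 1,3-shift of an acyl group between the two nitrogens of an amidine.

From the structures one would expect C1 to be bonded to both nitrogens at once at the transition state. The forecaster assumed that the geometry of that transition state would cost energy. It reasoned that the trifluoromethyl group should make C1 a good electrophile toward the lone pair of N7. The forecaster expected this to ease the step. It also expected a cost from partly disrupting the conjugation of the N4 lone pair with the carbonyl. The forecaster judged the methyl and ethyl groups nearly interchangeable. It expected the ethyl group beside the trifluoroacetyl group to add a small penalty, so the product should lie slightly above the reactant.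

Energies now enter, under one convention: unless something else is named, an energy here is an electronic energy at ωB97M-V/def2-TZVP on geometries from B3LYP-D3(BJ)/def2-SVP in the gas phase, and a barrier is counted from the reactant at its lowest located minimum. The calculation arrives at a barrier in electronic energy above the reactant at its lowest located minimum at ωB97M-V/def2-TZVP//B3LYP-D3(BJ)/def2-SVP in the gas phase that comes to 22.1 kcal/mol. The blind forecast of 26.0 kcal/mol for the barrier in electronic energy above the reactant at its lowest located minimum at ωB97M-V/def2-TZVP//B3LYP-D3(BJ)/def2-SVP in the gas phase was 3.9 kcal/mol too high.

That figure is bare electronic energy, the first of several kinds. Zero-point energy comes next, and the step shows a barrier in electronic energy with zero-point energy above the reactant at its lowest located minimum at ωB97M-V/def2-TZVP//B3LYP-D3(BJ)/def2-SVP in the gas phase that comes to 20.7 kcal/mol. The enthalpy of activation is the enthalpy of the transition state minus that of the reactant, which is the electronic energy difference with zero-point and thermal energy and the pressure-volume term included. In enthalpy the step stands at a barrier in enthalpy above the reactant at its lowest located minimum at ωB97M-V/def2-TZVP//B3LYP-D3(BJ)/def2-SVP in the gas phase that comes to 20.6 kcal/mol. Free energy with harmonic modes gives a barrier in free energy (harmonic, 1 atm) above the reactant at its lowest located minimum at ωB97M-V/def2-TZVP//B3LYP-D3(BJ)/def2-SVP in the gas phase that comes to 21.0 kcal/mol. At the other standard state, the harmonic treatment gives a barrier in free energy (harmonic, 1 M) above the reactant at its lowest located minimum at ωB97M-V/def2-TZVP//B3LYP-D3(BJ)/def2-SVP in the gas phase that comes to 21.0 kcal/mol. With the low modes treated after Grimme, the saddle point has a barrier in free energy (low modes after Grimme, 1 atm) above the reactant at its lowest located minimum at ωB97M-V/def2-TZVP//B3LYP-D3(BJ)/def2-SVP in the gas phase that comes to 20.9 kcal/mol. Its partner at the other standard state is a barrier in free energy (low modes after Grimme, 1 M) above the reactant at its lowest located minimum at ωB97M-V/def2-TZVP//B3LYP-D3(BJ)/def2-SVP in the gas phase that comes to 20.9 kcal/mol.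

The zero of the count can move as well: the minimum at the reactant end of the path is a starting point of its own. Counted from there, the saddle point shows a barrier in electronic energy above the minimum at the reactant end of the path at ωB97M-V/def2-TZVP//B3LYP-D3(BJ)/def2-SVP in the gas phase that comes to 19.7 kcal/mol.

Where the step leads remains. The calculation finds a reaction energy in electronic energy between the separate, relaxed molecules of the two sides at ωB97M-V/def2-TZVP//B3LYP-D3(BJ)/def2-SVP in the gas phase that comes to 0.0 kcal/mol. The blind forecast of 1.0 kcal/mol for the reaction energy in electronic energy between the separate, relaxed molecules of the two sides at ωB97M-V/def2-TZVP//B3LYP-D3(BJ)/def2-SVP in the gas phase was 1.0 kcal/mol too high, which counts as a hit. The path has a reaction energy in electronic energy between the minima at the two ends of the path at ωB97M-V/def2-TZVP//B3LYP-D3(BJ)/def2-SVP in the gas phase that comes to -0.7 kcal/mol. The same path also has a reaction energy in electronic energy between the minima at the two ends of the path at B3LYP-D3(BJ)/def2-SVP in the gas phase that comes to 0.0 kcal/mol.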